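`C[C:3](F)=[CH2:1].Clc1ccc([C:6](=[O:2])[O:9][OH:7])cc1>>C[C@:3]1(F)[CH2:1][O:7]1.Clc1ccc([C:6]([OH:2])=[O:9])cc1`

`C[C:3](F)=[CH2:1].C1CCC([C:6](=[O:2])[O:9][OH:7])C1>>C[C@:3]1(F)[CH2:1][O:7]1.C1CCC([C:6]([OH:2])=[O:9])C1`

Read from left to right, both reactions drawn here are of one class: each is an epoxidation of an alkene by a peracid (the Prilezhaev reaction).

The single change between the two structures is the group on C6: a benzene ring with chlorine para to C6 in the 4-chlorophenyl member, a saturated five-membered carbon ring in the cyclopentyl member. The rest of the drawing is shared. Each peracid has C6 double-bonded to O2 and single-bonded to O9, and O9 carries the peroxide chain that runs on to O7 and ends in H7. The alkene is a fluoropropene: C1 is a terminal methylene, double-bonded to C3, and C3 holds a methyl group and a fluorine.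

For both members, C1-O7 and C3-O7 form, O7-O9 breaks, O7-H7 breaks, and H7-O2 forms. C1-C3 drops to a single bond, C6-O2 drops to a single bond, and O9-C6 rises to a double bond.

Note for later: the changed group sits next to the reacting atoms, on the carbon that joins O2 and O9. C6 keeps all its neighbours as drawn, and its two bonds to oxygen trade order. O7 lies two bonds from C6, through O9.

One product is the same epoxide for both members, a three-membered ring of two carbons and an oxygen, with the methyl group and the fluorine on one ring carbon. The other product is a carboxylic acid carrying the member's own group: O2 now holds the former H7, and O9 is the carbonyl oxygen.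

Every barrier below is an electronic energy in the gas phase; a gap is called only where it is larger than 1.0 kcal/mol; both levels use one set of geometries, optimised at B3LYP-D3(BJ)/def2-SVP; both members' barriers are counted from the separated molecules.

At B3LYP-D3(BJ)/def2-SVP the calculation gives 12.0 kcal/mol for the 4-chlorophenyl member and 13.4 kcal/mol for the cyclopentyl member; the gap is 1.4 kcal/mol, and the lower barrier is the 4-chlorophenyl member's.

For the 4-chlorophenyl member the barrier at B3LYP-D3(BJ)/def2-TZVP is 13.9 kcal/mol, for the cyclopentyl member it is 15.4 kcal/mol, a gap of 1.5 kcal/mol with the 4-chlorophenyl member as the lower.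

From B3LYP-D3(BJ)/def2-SVP to B3LYP-D3(BJ)/def2-TZVP the 4-chlorophenyl member's barrier moves by +1.9 kcal/mol and the cyclopentyl member's by +2.0 kcal/mol; the gap between the two, counted as the cyclopentyl member's barrier less the 4-chlorophenyl member's, changes from +1.4 kcal/mol to +1.5 kcal/mol, by 0.1 kcal/mol.

Among 551 counted pairs that 404 reactions of the class form, a barrier's move has a median size of 1.8 kcal/mol, a gap's move one of 0.5 kcal/mol, and eight of ten gaps move by no more than 1.0 kcal/mol; counted over the 390 pairs whose gap is called at B3LYP-D3(BJ)/def2-SVP: the same order at B3LYP-D3(BJ)/def2-TZVP in 355, the other order in none, too close to call in 35; the count takes in this pair too.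

Turning to a further pair of the class, what the gap is at B3LYP-D3(BJ)/def2-SVP serves as the estimate at B3LYP-D3(BJ)/def2-TZVP, and eight of ten stay within 1.0 kcal/mol of that; a single barrier is another matter: its median move, 1.8 kcal/mol, is at least twice the gap's, 0.5 kcal/mol; none of these numbers says how accurate either level is.

Worked on this pair: a move of 0.1 kcal/mol, within the allowance of 1.0 kcal/mol; and the order stands: the lower barrier is the 4-chlorophenyl member's at B3LYP-D3(BJ)/def2-SVP and at B3LYP-D3(BJ)/def2-TZVP.

How often such an estimate holds was counted on some computed cases of the class; for further cases it may hold less often.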